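How do I think this step through, from the drawing to the barrier?

Read the groups off the drawing: `CCC(=O)[N-:5][N+:3](C)=[CH2:8].CC(=O)O[CH:2]=[CH2:6]>>CCC(=O)[N:5]1[N:3](C)[CH2:8][C@H:2](OC(C)=O)[CH2:6]1`. N5 carries a negative formal charge and the propanoyl group. Its neighbour N3 carries a positive formal charge and a methyl group, and N3 is double-bonded to C8, a methylene end. On the other molecule, C2 carries the acetoxy group, and C2 is double-bonded to C6, also a methylene end.

As drawn, from left to right, this step is a 1,3-dipolar cycloaddition of an azomethine imine to an alkene.

Partner A is `[CH2:8]=[N+:3](C)[N-:5]C(=O)CC`, which bears N3, N5 and C8, and partner B is `[CH2:6]=[CH:2]OC(C)=O`, which bears C2 and C6. Two bonds form, C8-C2 and N5-C6, and the ring that closes holds N3, N5, C6, C2 and C8. In the product, C8-N3 drops to a single bond, and C2-C6 drops to a single bond as well.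

That leaves three questions for you to carry along. What does the transition state look like? What does it cost to get there? Where does the step end?

Take the geometry. The path passes through an exo transition state with a single imaginary frequency of 408i cm-1, and the optimised structure has 2.14 Å for C8-C2 and 2.28 Å for N5-C6 at the transition state. The closed ring has C8-C2 at 1.53 Å at the product end of the path and N5-C6 at 1.46 Å.

Now the bonding itself: the bond orders are of Wiberg's kind, in the IAO basis and the charges are IAO charges. How far has each new bond come? The bond order of N5-C6 at the transition state, 0.30, is smaller than that of C8-C2, 0.41. In terms of progress, C8-C2 stands at 41% of its change in bond order at the transition state, and N5-C6 stands at 31% of its change in bond order. What about the two drawn double bonds at this point? The saddle point has a C8-N3 bond order of 1.35 and a C2-C6 bond order of 1.50.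

Where does this point lie between the two ends? The two forming bonds have made 36% of their change in bond order on average, and this is an early transition state. Do the two new bonds belong to a single event? The structure carries a synchronicity of 0.85 at the transition state, and the path runs in one stage.

Next comes the cost. Note the convention for the energies: what follows is electronic energy at B3LYP-D3(BJ)/def2-SVP in the gas phase, with each barrier counted from the complex of the two partners, wherever nothing else is named. What does it take to bend each partner into shape? The electronic distortion energy of partner B at B3LYP-D3(BJ)/def2-SVP in the gas phase, 10.0 kcal/mol, is smaller than that of partner A, 16.7 kcal/mol. Against that bending stands an electronic interaction energy of -20.6 kcal/mol between the two distorted partners at the transition state at B3LYP-D3(BJ)/def2-SVP in the gas phase.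

How high is the step, then? The calculation gives a 17.5 kcal/mol barrier above the complex of the two partners, in electronic energy at B3LYP-D3(BJ)/def2-SVP in the gas phase.

And where does the step end? The path closes with a -30.3 kcal/mol reaction energy between the minima at the two ends of the path, in electronic energy at B3LYP-D3(BJ)/def2-SVP in the gas phase.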